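`CC(C)/[CH:6]=[S+:7]/[O-:3].C[C:4](C(F)(F)F)=[CH2:8]>>CC(C)[C@H:6]1[S:7][O:3][CH2:8][C@@:4]1(C)C(F)(F)F`

`CC(C)/[CH:6]=[S+:7]/[O-:3].C[C:4](C1CC1)=[CH2:8]>>CC(C)[C@H:6]1[S:7][O:3][CH2:8][C@@:4]1(C)C1CC1`

Taken from left to right as drawn, the one reaction is a 1,3-dipolar cycloaddition of a sulfine (a thiocarbonyl oxide) to an alkene and so is the other.

The trifluoromethyl member and the cyclopropyl member start from the same sulfine, with an isopropyl group on C6, and each has an alkene as its partner, with a methylene end at C8 and a methyl group on C4. On the left-hand side of each reaction stand these two separate molecules: the sulfine, with its C6-S7 double bond, a positive charge on S7 and a negative charge on O3, and the alkene, with its C4-C8 double bond. On the right-hand side stands one neutral molecule, a ring of five atoms running C6, S7, O3, C8, C4 and back to C6. Two bonds form: C6-C4 and O3-C8. C6-S7 drops to a single bond, and C4-C8 drops to a single bond. The formal charges on S7 and O3 are gone. One group is changed: the trifluoromethyl member carries a trifluoromethyl group, and the cyclopropyl member carries a cyclopropyl group, joined through one carbon of its three-membered ring. That group stands directly on C4, an atom whose bonds change, on both sides: on an alkene carbon on the left-hand side, and on a ring carbon bonded to C6 and C8 on the right-hand side.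

Which member has the lower, that is the more negative, reaction energy is said only for differences above 1.0 kcal/mol; what is compared throughout is the electronic reaction energy in the gas phase; the same structures, those optimised at B3LYP-D3(BJ)/def2-SVP, are used at both levels; both reaction energies are defined alike: the difference between the separate, relaxed molecules of the two sides, with the left-hand side subtracted. The trifluoromethyl member has a reaction energy of -29.6 kcal/mol at B3LYP/def2-SVP, the cyclopropyl member one of -27.9 kcal/mol; the trifluoromethyl member's reaction energy is the lower of the two, by 1.7 kcal/mol. The reaction energies at B3LYP-D3(BJ)/def2-SVP are -40.7 kcal/mol (the trifluoromethyl member) and -39.8 kcal/mol (the cyclopropyl member): a difference of 0.9 kcal/mol, too close to call. The cyclopropyl member's reaction energy less the trifluoromethyl member's equals the energy of an exchange on paper, in which the cyclopropyl member's reaction runs forwards and the trifluoromethyl member's backwards. The trifluoromethyl member's reaction energy shifts by -11.1 kcal/mol between B3LYP/def2-SVP and B3LYP-D3(BJ)/def2-SVP; the cyclopropyl member's shifts by -11.9 kcal/mol; with its sign, the difference is +1.7 kcal/mol before and +0.9 kcal/mol after the change, 0.8 kcal/mol apart. The count for this class covers 480 pairs built from 376 reactions: the median shift of a reaction energy is 9.4 kcal/mol in size, the median change of a difference 0.5 kcal/mol; eight in ten differences change by 1.2 kcal/mol or less; a lower member can be named at B3LYP/def2-SVP in 372 pairs: at B3LYP-D3(BJ)/def2-SVP the same member is lower in 347, the other in none, and the call is too close in 25; this pair was itself counted. If the pair is a new one of this class, no correction is applied: the difference at B3LYP/def2-SVP is taken over at B3LYP-D3(BJ)/def2-SVP, and eight times out of ten that misses by 1.2 kcal/mol or less; the ranking is kept in 347 of 372 ranked pairs; one reaction energy alone shifts by 9.4 kcal/mol in the median, at least double the 0.5 kcal/mol of a difference; the counts compare one setting with the other and give no verdict on either level. This pair: a change of 0.8 kcal/mol in the difference, within the 1.2 kcal/mol that covers eight pairs in ten; and a ranking is possible at B3LYP/def2-SVP (the trifluoromethyl member lower) but not at B3LYP-D3(BJ)/def2-SVP.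

How often such an estimate holds was counted on some computed cases of the class; for further cases it may hold less often.

Oxidised sulfur needs a larger basis than def2-SVP. The reaction energies are better taken from ωB97M-V/def2-TZVP, which on the same geometries gives -30.8 kcal/mol for the trifluoromethyl member and -31.7 kcal/mol for the cyclopropyl member.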